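What bonds change in the step `C=[CH:9][CH2:3][CH:7](N)[NH2:5]>>N[CH:7]=[CH2:3].C=[CH:9][NH2:5]`, and what does the calculation give for its barrier? A ring of four reacting atoms, N5, C7, C3 and C9, carries every bond change at the saddle point. The steps of one class all share one pattern of changing bonds between the same elements; in this step a carbon-nitrogen bond forms, a carbon-carbon bond breaks, a carbon-nitrogen bond breaks and a carbon-carbon single bond becomes a double bond; the members are steps that start from one molecule, taken from two public data sets and computed anew. The sorting looks at the changing bonds and at which of them share an atom, at nothing beyond in the molecule; the members hold up to 10 non-hydrogen atoms. The reactant is an open chain of four carbon atoms, with two amino groups on one end carbon and a carbon-carbon double bond at the other end. C7 is the end carbon with the amino groups: it bears N5, the other amino nitrogen and one hydrogen, and it is bonded to C3, a methylene carbon. C3 is bonded to C9, which bears one hydrogen and carries the double bond to the terminal methylene carbon. N5 carries two hydrogens. N5-C9 forms, C3-C9 breaks and N5-C7 breaks in the same step, and C7-C3 rises to a double bond. The one molecule becomes two molecules of ethenamine. In one, C7 bears the other amino group and a double bond to C3, now a methylene end. In the other, C9 bears N5 as its amino group beside its double bond to the terminal carbon. One level throughout, B3LYP-D3(BJ)/def2-SVP, gas phase, geometries and harmonic frequencies included; in this class one molecule passes through the saddle point; each barrier is taken from the minimum at the reactant end of the path. Zero-point energy is what a molecule's vibrations keep at absolute zero; a barrier takes in its change from starting point to saddle point. This step has an electronic barrier of 73.0 kcal/mol; with zero-point energy it stands at 70.4 kcal/mol: a correction of -2.6 kcal/mol. Counted over 387 of the class's steps, the correction has a median of -2.6 kcal/mol; the middle four fifths reach from -3.4 kcal/mol to -1.6 kcal/mol; the step told here lies inside that range. An estimate for a further step of the class: its electronic barrier with 2.6 kcal/mol taken off, give or take 1.0 kcal/mol; at least four counted steps in five bear that out. On this step the rule predicts 70.4 kcal/mol, the calculation finds 70.4 kcal/mol, 0.0 kcal/mol away, inside the margin.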